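`C[N:2]=[C:10]=[N:3]c1cccc(F)c1.[O:1]=[CH:8][OH:9]`

What does one group on N3 do to the barrier of this addition, and to its transition state?

The 3-fluorophenyl member is drawn as `C[N:2]=[C:10]=[N:3]c1cccc(F)c1.[O:1]=[CH:8][OH:9]>>C/[N:2]=[C:10](/[NH:3]c1cccc(F)c1)[O:1][CH:8]=[O:9]`. The cyclopentyl member starts from `CN=C=NC1CCCC1` in place of `CN=C=Nc1cccc(F)c1`, and the partner `O=CO` is common to both.

Reading the labels, H9 travels from O9 to N3 while O1 attaches to C10. N3-H9 forms, C10-O1 forms and O9-H9 breaks, all in the same step. In the drawing, N3-C10 drops to a single bond, O1-C8 drops to a single bond and C8-O9 rises to a double bond. The varied group is bonded directly to N3, an atom that gains a bond. Three things are open. Does the barrier change with this group? Which bonds at the transition state differ between the members? Does the end of the step differ?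

Start with the barrier. What follows is electronic energy at ωB97M-V/def2-TZVP on geometries from B3LYP-D3(BJ)/def2-SVP in the gas phase, with each barrier counted from the complex of the two partners, wherever nothing else is named. In the calculation, from the cyclopentyl member to the 3-fluorophenyl member the barrier in electronic energy above the complex of the two partners at ωB97M-V/def2-TZVP//B3LYP-D3(BJ)/def2-SVP in the gas phase goes up by 1.3 kcal/mol, from 15.8 kcal/mol to 17.1 kcal/mol.

Now the saddle points themselves, and how far each bond has come there. The charges are IAO charges and the bond orders are of Wiberg's kind, in the IAO basis, at B3LYP-D3(BJ)/def2-SVP. As for the place on the path, the transition state is central in both members.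

The group stands on N3. The bond to ask about next is N3-H9. How far has it come in each member? The share of its change in bond order that N3-H9 has made at the transition state of the 3-fluorophenyl member, 57%, is smaller than that at the transition state of the cyclopentyl member, 67%.

H9 arrives from O9. What of O9-H9, the bond that breaks? The share of its change in bond order that O9-H9 has made at the transition state of the cyclopentyl member, 68%, is larger than that at the transition state of the 3-fluorophenyl member, 57%. Taking each member on its own, O9-H9 and N3-H9 are about equally far along at the transition state of the cyclopentyl member, and O9-H9 and N3-H9 are about equally far along at the transition state of the 3-fluorophenyl member.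

That leaves C10-O1, the carbon-oxygen bond that joins the two molecules. N3-H9 is further along than C10-O1 at the transition state of the cyclopentyl member, and at the transition state of the 3-fluorophenyl member, N3-H9 is further along than C10-O1. Set against the breaking bond, at the transition state of the cyclopentyl member, O9-H9 is further along than C10-O1, and at the transition state of the 3-fluorophenyl member, O9-H9 is further along than C10-O1. Across the members, the two members are about the same in the share of its change in bond order that C10-O1 has made, the charge on N3, the charge on C10 and the charge on H9, all at the transition state.

Which charges on the reacting atoms remain to be compared? O9 is the atom that releases H9. The charge on O9 at the transition state of the 3-fluorophenyl member, -0.49 e, is more positive than that at the transition state of the cyclopentyl member, -0.53 e. On O1, the other oxygen, the cyclopentyl member carries a charge of -0.53 e on O1 at the transition state of the cyclopentyl member, and the 3-fluorophenyl member carries a charge of -0.51 e on O1 at the transition state of the 3-fluorophenyl member.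

Where does the step end? The 3-fluorophenyl member arrives at `C/N=C(/Nc1cccc(F)c1)OC=O`, and the cyclopentyl member arrives at `C/N=C(/NC1CCCC1)OC=O`. The reaction energy in electronic energy between the minima at the two ends of the path at ωB97M-V/def2-TZVP//B3LYP-D3(BJ)/def2-SVP in the gas phase for the cyclopentyl member, -6.2 kcal/mol, and that for the 3-fluorophenyl member, -5.5 kcal/mol, are about the same.

Does the share of O9-H9 go along with the barrier in this pair?

In this pair the lower barrier in electronic energy above the complex of the two partners at ωB97M-V/def2-TZVP//B3LYP-D3(BJ)/def2-SVP in the gas phase goes with the larger share of its change in bond order that O9-H9 has made at the transition state.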